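`O[CH-:2][NH+:9]=[CH2:5].C[CH2:6]O`

Hydroxyl groups stand on both carbons that become joined, C2 and C6, in the reaction as drawn: `O[CH-:2][NH+:9]=[CH2:5].C[CH2:6]O>>C[CH:6](O)[CH:2](O)[NH:9][CH3:5]`. The steps classed with this one are steps that start from two molecules, taken from a public data set and computed anew; they share one pattern of bonds with it: a carbon-carbon bond forms, a carbon-hydrogen bond forms, a carbon-hydrogen bond breaks and a carbon-nitrogen double bond becomes a single bond. Of a structure only the changing bonds, and which of them have an atom in common, decide on membership; 10 non-hydrogen atoms is the largest member's size.

The first molecule, `[CH2:5]=[NH+:9][CH-:2]O`, has two opposite formal charges on neighbouring atoms. C2 carries the negative charge, a hydroxyl group and one hydrogen, and its remaining bond runs to N9. N9 carries the positive charge and one hydrogen, and a double bond links it to C5, a methylene end. The second molecule is ethanol, `C[CH2:6]O`. Its C6 bears a methyl group, a hydroxyl group and two hydrogens, and H6 is the one of these two that reacts. C2 and C5, the two carbons that take up new bonds, are both bonded to N9. C2-C6 forms between the negatively charged carbon of the first molecule and the hydroxyl-bearing carbon of ethanol. C6-H6 breaks and C5-H6 forms, and in this way H6 passes from ethanol to the methylene end. The product, `[CH3:5][NH:9][CH:2](O)[CH:6](C)O`, carries no formal charges. In it C2 bears N9, a hydroxyl group, one hydrogen and the new bond to C6, C5 is a methyl group on N9, and C6 bears one hydrogen in place of two.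

On geometries from B3LYP-D3(BJ)/def2-SVP throughout: electronic energies in the gas phase, with barriers from the separated molecules. At B3LYP-D3(BJ)/def2-SVP this step's barrier is 18.4 kcal/mol, at ωB97M-V/def2-TZVP 24.1 kcal/mol: a move by +5.7 kcal/mol. The 78 steps of its class computed alike show +3.1 kcal/mol in the median for that change, eight of ten between +1.0 kcal/mol and +6.3 kcal/mol: this step lies inside that span. The class moves by +3.1 kcal/mol in the median, by less than its allowance; on a single step the median may help or not; the barrier at ωB97M-V/def2-TZVP of a next step computed alike is estimated by its barrier at B3LYP-D3(BJ)/def2-SVP with the class's median added, give or take 3.2 kcal/mol: it held in eight of ten or more of these steps. With nothing added this step's barriers at B3LYP-D3(BJ)/def2-SVP and at ωB97M-V/def2-TZVP lie 5.7 kcal/mol apart; the class's median added gives a sum of 21.5 kcal/mol, 2.6 kcal/mol away: within the allowance. The 78 steps counted include this step.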